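Let us put the reaction on the board and read it before we say anything about it: `[CH2:9]=[CH:4][O-:3].F[C:7]1=[CH:2]CCC[C:8]1=[O:6]>>F[C:7]1=[C:8]([O-:6])CCC[C@H:2]1[CH2:9][CH:4]=[O:3]`. On the left, C9 is a methylene end joined by a double bond to C4, and C4 carries O3, which bears the formal negative charge. The other molecule is a ring of six atoms. In it, C2 carries one hydrogen and is doubly bonded to C7. C7 carries the fluorine, and its other ring neighbour C8 is the carbonyl carbon with O6 on it.

Now we compare the two sides of the drawing. C9-C2 forms, and it is the one new bond. C4-O3 rises to a double bond while C9-C4 drops to a single bond. In the ring, C2-C7 drops to a single bond, C7-C8 rises to a double bond and C8-O6 drops to a single bond. The formal negative charge now stands on O6.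

As drawn, from left to right, this step is a Michael addition of an enolate or phenolate through carbon.

We take up a forecast made from the structures alone. The forecaster reasoned that an aldehyde enolate with little substitution should be a strong nucleophile. The forecaster thought that the fluorine on C7 would make C2 more electrophilic. It argued that the fluorine would also stabilize the charge developing on the new enolate. It reasoned that the separated anion would be well solvated and that the transition state would lose some of that solvation. That loss should add to the barrier. For the overall energy, the forecaster argued that, on balance, one pi bond would give way to one sigma bond. It expected a more substituted ketone enolate with fluorine on it to replace a small aldehyde enolate. Those changes should make the step clearly downhill, and weaker solvation of the product anion should temper that.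

Let us fix our terms now: unless something else is named, an energy here is an electronic energy at ωB97M-V/def2-TZVP on geometries from B3LYP-D3(BJ)/ma-def2-SVP (with p functions on hydrogen) in a conductor-like polarizable continuum model of dimethyl sulfoxide, and a barrier is counted from the separated molecules; the geometries were optimised in that medium too. For this saddle point the calculation finds a barrier of 9.0 kcal/mol in electronic energy above the separated molecules at ωB97M-V/def2-TZVP//B3LYP-D3(BJ)/ma-def2-SVP (with p functions on hydrogen) in a conductor-like polarizable continuum model of dimethyl sulfoxide. The blind forecast of 9.0 kcal/mol for the barrier in electronic energy above the separated molecules at ωB97M-V/def2-TZVP//B3LYP-D3(BJ)/ma-def2-SVP (with p functions on hydrogen) in a conductor-like polarizable continuum model of dimethyl sulfoxide came out exactly right, which counts as a hit.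

The same saddle point carries other numbers, and we go through them one kind of energy at a time, starting from this bare electronic value. Next on the board stands a barrier of 10.3 kcal/mol in electronic energy with zero-point energy above the separated molecules at ωB97M-V/def2-TZVP//B3LYP-D3(BJ)/ma-def2-SVP (with p functions on hydrogen) in a conductor-like polarizable continuum model of dimethyl sulfoxide. The enthalpy of activation is the heat content of the saddle point minus that of the separated molecules, with zero-point and thermal energy counted in. Here the calculation has a barrier of 10.0 kcal/mol in enthalpy above the separated molecules at ωB97M-V/def2-TZVP//B3LYP-D3(BJ)/ma-def2-SVP (with p functions on hydrogen) in a conductor-like polarizable continuum model of dimethyl sulfoxide. Turning to free energy, we write down a barrier of 21.5 kcal/mol in free energy (harmonic, 1 atm) above the separated molecules at ωB97M-V/def2-TZVP//B3LYP-D3(BJ)/ma-def2-SVP (with p functions on hydrogen) in a conductor-like polarizable continuum model of dimethyl sulfoxide. With the low modes treated after Grimme, the entry becomes a barrier of 22.4 kcal/mol in free energy (low modes after Grimme, 1 atm) above the separated molecules at ωB97M-V/def2-TZVP//B3LYP-D3(BJ)/ma-def2-SVP (with p functions on hydrogen) in a conductor-like polarizable continuum model of dimethyl sulfoxide. One choice is left, the standard state. The harmonic entry at the new standard state is a barrier of 19.6 kcal/mol in free energy (harmonic, 1 M) above the separated molecules at ωB97M-V/def2-TZVP//B3LYP-D3(BJ)/ma-def2-SVP (with p functions on hydrogen) in a conductor-like polarizable continuum model of dimethyl sulfoxide. The entry with low modes after Grimme is a barrier of 20.5 kcal/mol in free energy (low modes after Grimme, 1 M) above the separated molecules at ωB97M-V/def2-TZVP//B3LYP-D3(BJ)/ma-def2-SVP (with p functions on hydrogen) in a conductor-like polarizable continuum model of dimethyl sulfoxide.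

We stay with this same saddle point. On the geometries optimised at B3LYP-D3(BJ)/ma-def2-SVP (with p functions on hydrogen), the saddle point's and those of the minima on both sides, the barrier in electronic energy above the separated molecules in a conductor-like polarizable continuum model of dimethyl sulfoxide comes to 3.0 kcal/mol at B3LYP-D3(BJ)/ma-def2-SVP (with p functions on hydrogen), 3.5 kcal/mol at PBE0-D3(BJ)/def2-TZVP, 8.8 kcal/mol at ωB97X-D/def2-TZVP and 9.0 kcal/mol at ωB97M-V/def2-TZVP.

Where does the step lead? The path ends in a -12.7 kcal/mol reaction energy in electronic energy between the minima at the two ends of the path at ωB97M-V/def2-TZVP//B3LYP-D3(BJ)/ma-def2-SVP (with p functions on hydrogen) in a conductor-like polarizable continuum model of dimethyl sulfoxide. We also have a -12.4 kcal/mol reaction energy in electronic energy between the minima at the two ends of the path at B3LYP-D3(BJ)/ma-def2-SVP (with p functions on hydrogen) in a conductor-like polarizable continuum model of dimethyl sulfoxide. The separated molecules give a -17.3 kcal/mol reaction energy in electronic energy between the separate, relaxed molecules of the two sides at ωB97M-V/def2-TZVP//B3LYP-D3(BJ)/ma-def2-SVP (with p functions on hydrogen) in a conductor-like polarizable continuum model of dimethyl sulfoxide. The blind forecast of -12.0 kcal/mol for the reaction energy in electronic energy between the separate, relaxed molecules of the two sides at ωB97M-V/def2-TZVP//B3LYP-D3(BJ)/ma-def2-SVP (with p functions on hydrogen) in a conductor-like polarizable continuum model of dimethyl sulfoxide came out 5.3 kcal/mol too high.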